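What happens to each bond when this ring with a fluorine and a chlorine on it opens, and how high is the barrier?

Let us read the reacting atoms and their groups off the reaction as drawn: `O=[C:4]1[CH:2]=[C:5](F)[C@H:6]1Cl>>O=[C:4]=[CH:2]/[C:5](F)=[CH:6]/Cl`. As drawn, from left to right, this step is an electrocyclic ring opening of a cyclobutenone to a vinylketene. Take the reactant, `O=[C:4]1[CH:2]=[C:5](F)[C@H:6]1Cl`, atom by atom. Its ring has four carbons, C4, C2, C5 and C6 in that order, with C6 joined back to C4. C4 is the carbonyl carbon: its oxygen stands outside the ring, and it bears no hydrogen. C2 bears a hydrogen and is joined to C5 by the ring's carbon-carbon double bond. C5 bears the fluorine. C6 is the saturated ring carbon, and it bears the chlorine and a hydrogen; it is drawn as a stereocentre. The fluorine and the chlorine therefore sit on neighbouring ring atoms, and the carbonyl group lies on the other side of C6.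

Now for the bonds. C4-C6 breaks, and this opens the ring between the carbonyl carbon and the carbon that bears the chlorine. C5-C6 rises to a double bond. C4-C2 rises to a double bond, and C2-C5 drops to a single bond. The product, `O=[C:4]=[CH:2]/[C:5](F)=[CH:6]/Cl`, is an open chain with two new double bonds: C4 now has double bonds to both its oxygen and C2, which makes the ketene unit, and C6, still bearing its chlorine and hydrogen, is now doubly bonded to the fluorine-bearing C5.

Both barriers are electronic energies in the gas phase, counted from the reactant at its lowest located minimum, on geometries from B3LYP-D3(BJ)/def2-SVP. From B3LYP/def2-SVP to B3LYP-D3(BJ)/def2-SVP this step's barrier goes from 20.0 kcal/mol to 19.8 kcal/mol: by -0.2 kcal/mol. Its class, 578 steps computed alike, has a median of -0.5 kcal/mol for that change, with eight of ten from -1.3 kcal/mol to +0.1 kcal/mol: this step lies inside that span. A small median move, -0.5 kcal/mol: on a next step of this class computed alike allow for 0.8 kcal/mol around the barrier at B3LYP/def2-SVP with the median added: so near the sum came to the barrier at B3LYP-D3(BJ)/def2-SVP in eight of ten or more of these steps. Tried on this step: 19.5 kcal/mol expected, 19.8 kcal/mol found at B3LYP-D3(BJ)/def2-SVP: off by 0.3 kcal/mol, inside the allowance.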